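`C=C/[CH:8]=[CH:7]\[CH:1]=[CH:6]/[CH2:4]c1ccoc1>>C=C[CH2:8]/[CH:7]=[CH:1]\[CH:6]=[CH:4]\c1ccoc1`

`C=C/[CH:8]=[CH:7]\[CH:1]=[CH:6]/[CH2:4]COC(C)=O>>C=C[CH2:8]/[CH:7]=[CH:1]\[CH:6]=[CH:4]\COC(C)=O`

The two reactions drawn here belong to one class: read from left to right, each is a [1,5]-sigmatropic hydrogen shift.

Both reactions start from an open chain of seven carbons with three double bonds, and the same atoms react in each. A vinyl group stands on C8; C7-C8 and C6-C1 are drawn double, with C1-C7 drawn single between them. C6 is bonded to C4, a saturated carbon that bears H4, a second hydrogen and one further group. The atoms C4, C6, C1, C7 and C8 form a stretch of five carbons, with C4 and C8 at its ends. In both reactions, H4-C4 breaks and H4-C8 forms. C4-C6 and C1-C7 each rise to a double bond, while C6-C1 and C7-C8 each drop to a single bond. The one group that is changed sits directly on C4, the carbon whose bond to H4 breaks: a 3-furyl group in the 3-furyl member, an acetoxymethyl group in the acetoxymethyl member. The 3-furyl group is a five-membered ring holding one oxygen atom and joined through a ring carbon. The acetoxymethyl group is a methylene carbon bonded to the oxygen of an acetate ester. Each product has C8 as a methylene carbon between the vinyl group and a diene, and the changed group stands on C4, at the diene's end.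

The two barriers have the same kind of zero: the reactant at its lowest located minimum; the barriers are given at B3LYP-D3(BJ)/def2-SVP, in the gas phase, all of them; two barriers that lie 1.0 kcal/mol or less apart count as too close to call; both kinds of energy are computed on one set of geometries, optimised at B3LYP-D3(BJ)/def2-SVP, with the harmonic frequencies from there; a zero-point-corrected energy holds the electronic energy and the zero-point energy of the harmonic vibrations.

The 3-furyl member comes to a barrier of 36.4 kcal/mol in electronic energy, the acetoxymethyl member to one of 40.9 kcal/mol; the gap is 4.5 kcal/mol, and the lower barrier is the 3-furyl member's.

The barriers in the zero-point-corrected energy are 33.0 kcal/mol for the 3-furyl member and 37.2 kcal/mol for the acetoxymethyl member: the 3-furyl member has the lower barrier, by 4.2 kcal/mol.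

Going from electronic energy to the zero-point-corrected energy, the barrier of the 3-furyl member moves by -3.4 kcal/mol, that of the acetoxymethyl member by -3.7 kcal/mol: the gap (the acetoxymethyl member's barrier less the 3-furyl member's) goes from +4.5 kcal/mol to +4.2 kcal/mol and so moves by 0.3 kcal/mol.

For the 243 pairs counted in this class, which 139 reactions make up, the median size of a barrier's move is 3.2 kcal/mol, that of a gap's move 0.1 kcal/mol; 0.2 kcal/mol or less is the move of eight gaps in ten; of the 113 pairs whose gap is called in electronic energy, the order in the zero-point-corrected energy is the same in 110, the reverse in none and too close to call in 3; the class's count takes in this pair too.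

As for a further pair of this class, the gap in electronic energy carries over to the zero-point-corrected energy as it is, within 0.2 kcal/mol in eight cases of ten; the barriers themselves move at least twice as far: 3.2 kcal/mol in the median against 0.1 kcal/mol; these numbers are on the change of the kind of energy alone, not on how true the harmonic treatment is.

This pair's own move of the gap, 0.3 kcal/mol, lies beyond the 0.2 kcal/mol that covers eight cases of ten; the 3-furyl member has the lower barrier in electronic energy and in the zero-point-corrected energy alike: the order holds.

How often such an estimate holds was counted on some computed cases of the class; for further cases it may hold less often.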